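Exam question: for the step below, which bonds change, where on the path does the transition state lie, how high is its barrier, and in what sequence do the new bonds appear?

The answer starts at the reactant end of the path, with the two molecules of the reaction `CS(=O)(=O)[N:6]=[N+:9]=[N-:5].C[Si](C)(C)[C:1]#[CH:3]>>C[Si](C)(C)[c:1]1[n:6](S(C)(=O)=O)[n:9][n:5][cH:3]1`. The step drawn here, read from left to right, is a 1,3-dipolar cycloaddition of an azide to an alkyne.

On the left stands the azide `CS(=O)(=O)[N:6]=[N+:9]=[N-:5]`. Its three nitrogen atoms form a chain, N6 to N9 to N5. N6 carries the methylsulfonyl group, N9 bears the formal positive charge and N5 the formal negative charge. Beside it stands the alkyne `[CH:3]#[C:1][Si](C)(C)C`. Its carbon atoms C1 and C3 are joined by a triple bond; C1 carries the trimethylsilyl group and C3 a hydrogen atom. At this end of the path the drawing shows no bond between the azide and the alkyne.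

On the right stands `C[Si](C)(C)c1cnnn1S(C)(=O)=O`, which contains a five-membered ring. Its labelled form `C[Si](C)(C)[c:1]1[n:6](S(C)(=O)=O)[n:9][n:5][cH:3]1` tells which atom went where. The ring atoms are N6, N9, N5, C3 and C1. Two bonds form: N6-C1 joins the nitrogen with the methylsulfonyl group to the carbon with the trimethylsilyl group, and N5-C3 joins the terminal nitrogen of the chain to the carbon with the hydrogen atom. Both substituents stay where they were, on N6 and on C1, and they now stand on neighbouring ring atoms. The drawings leave open how high the path climbs and how the two bonds share it.

What follows is electronic energy at B3LYP-D3(BJ)/def2-SVP in the gas phase, with each barrier counted from the complex of the two partners, wherever nothing else is named. By bond order is meant the Wiberg bond order in the IAO basis, by charge the IAO charge.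

The pairs to watch are N6 with C1 and N5 with C3. 1% into the stretch of the path in which the bonds change, the electronic energy at B3LYP-D3(BJ)/def2-SVP in the gas phase stands at 9.7 kcal/mol above the complex of the two partners; N6-C1 is 2.57 Å long (bond order 0.06), N5-C3 is 2.46 Å long (0.08).

Where on the path does the transition state lie? The transition state is reached at 30% of the stretch of the path in which the bonds change.

How high is the barrier there? The calculation gives a barrier of 16.0 kcal/mol at B3LYP-D3(BJ)/def2-SVP in the gas phase, in electronic energy, above the complex of the two partners. Beside it stands a barrier of 21.9 kcal/mol at ωB97M-V/def2-TZVP//B3LYP-D3(BJ)/def2-SVP in the gas phase, in electronic energy, above the complex of the two partners.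

How far have the two forming bonds changed at that point? At the transition state the two forming bonds stand, on average, at 23% of their change in bond order; under 40% counts as early and over 60% as late, so it is early; the per cent of the stretch measures something else, the place on the way.

Do N5-C3 and N6-C1 change together or one after the other? Along the path N5-C3 changes before N6-C1. In terms of position, N5-C3 is half changed at 44% of the stretch of the path in which the bonds change, while N6-C1 is half changed at 64% of that stretch. The path runs in one stage.

Then the pairs N6 with C1 and N5 with C3 come up once more. 97% into the stretch of the path in which the bonds change, the electronic energy at B3LYP-D3(BJ)/def2-SVP in the gas phase stands at 36.0 kcal/mol below the complex of the two partners; N6-C1 is 1.52 Å long (bond order 1.11), N5-C3 is 1.38 Å long (1.29). The path goes on beyond the point at 97% of that stretch: the energy there is still 23.6 kcal/mol above the minimum at the product end of the path. The calculation finds a -59.6 kcal/mol reaction energy at B3LYP-D3(BJ)/def2-SVP in the gas phase, in electronic energy, between the minima at the two ends of the path.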